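`C[C:3](C)=[N+:9]=[N-:5].O=[C:6](O)[OH:7]`

Nothing here is taken on trust, so start with what the drawing itself shows. C3 carries two methyl groups and a double bond to N9. N9 bears a formal positive charge and is joined to N5, the terminal atom, which bears a formal negative charge. The partner is carbonic acid: C6 carries a carbonyl oxygen and two hydroxyl groups, and O7 is the oxygen of one of those hydroxyl groups. The reaction as drawn is `C[C:3](C)=[N+:9]=[N-:5].O=[C:6](O)[OH:7]>>C[C:3](C)(/[N:9]=[N:5]\[C:6](=O)O)[OH:7]`.

Compare the two sides atom by atom. On the right, N5 is bonded to C6, and O7 is bonded to C3, which keeps both methyl groups. The carbonyl oxygen and the other hydroxyl group stay on C6. So the C6-N5 bond forms, the C3-O7 bond forms, the C6-O7 bond breaks and C3-N9 drops to a single bond. O7 has moved from one carbon to another, and the two nitrogens now stand between C3 and C6.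

Two conventions come in here. By bond order is meant the Wiberg bond order in the IAO basis, by charge the IAO charge. What follows is electronic energy at B3LYP-D3(BJ)/def2-SVP in the gas phase wherever nothing else is named, with each barrier counted from the complex of the two partners.

Look at C6-N5, C3-O7 and C6-O7 on the way up: what length and bond order does each have? At 24% of the stretch of the path in which the bonds change the electronic energy at B3LYP-D3(BJ)/def2-SVP in the gas phase is 48.5 kcal/mol above the complex of the two partners, with C6-N5 at 1.81 Å (bond order 0.41), C3-O7 at 2.33 Å (0.06), C6-O7 at 1.40 Å (0.94).

Where does the transition state lie? The transition state comes at 47% of the stretch of the path in which the bonds change, and judged by how far the bond changes have come, the transition state is central. Which has come further there, C6-N5 or C3-O7, and where does C6-O7 stand against C6-N5? At the transition state, C6-N5 is further along than C3-O7, and at the transition state, C6-O7 is less advanced than C6-N5.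

How high is that saddle point? The calculation finds a 57.1 kcal/mol barrier in electronic energy above the complex of the two partners at B3LYP-D3(BJ)/def2-SVP in the gas phase. Beside it stands a 52.6 kcal/mol barrier in electronic energy above the complex of the two partners at ωB97M-V/def2-TZVP//B3LYP-D3(BJ)/def2-SVP in the gas phase.

Does the path pause anywhere on the way? The path has a single stage. Do C6-N5, C3-O7 and C6-O7 change together or one after the other? Along the path C6-N5 changes before C3-O7. Along the path C6-O7 lags behind C6-N5, and along the path C3-O7 and C6-O7 change together. Can that sequence be pinned to places on the path? C6-N5 reaches half of its change at 30% of the stretch of the path in which the bonds change; C3-O7 reaches half of its change at 58% of that stretch; C6-O7 reaches half of its change at 60% of that stretch.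

Now O7, the atom that changes carbons: where does it stand between C3 and C6 further along? At 74% of the stretch of the path in which the bonds change the electronic energy at B3LYP-D3(BJ)/def2-SVP in the gas phase is 40.0 kcal/mol above the complex of the two partners, with C6-N5 at 1.49 Å (bond order 0.89), C3-O7 at 1.68 Å (0.75), C6-O7 at 1.77 Å (0.37). At 74% of that stretch the path is not yet at its end: the energy there lies 29.8 kcal/mol above the minimum at the product end of the path. The whole reaction carries a 10.2 kcal/mol reaction energy in electronic energy between the minima at the two ends of the path at B3LYP-D3(BJ)/def2-SVP in the gas phase.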